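In `CC(=O)[N-:9]/[N+:2](C)=[N:8]/C.CC[C:4]#[C:1]C>>CC[C:4]1=[C:1](C)[N:9](C(C)=O)[N:2](C)[N:8]1C` the bonds to be made are N8-C4 and N9-C1, and the multiple bonds that have to open are N8-N2 and C4-C1. The step drawn here, read from left to right, is a 1,3-dipolar cycloaddition of an azimine to an alkyne. The azimine `C/[N:8]=[N+:2](\C)[N-:9]C(C)=O` is a chain of three nitrogen atoms, N8, N2 and N9. Its middle atom, N2, carries a methyl group and a formal positive charge. The end atom N9 carries a formal negative charge and an acetyl group, attached through the carbonyl carbon. The other end atom, N8, carries a methyl group and is joined to N2 by a double bond, while N2-N9 is drawn as a single bond. The alkyne `C[C:1]#[C:4]CC` is an open chain of five carbon atoms with its triple bond between C4 and C1. C4 bears an ethyl group and C1 bears a methyl group, and neither alkyne carbon bears a hydrogen atom. The two ends of the azimine differ as drawn, methyl on N8 against acetyl on N9, and the two ends of the alkyne differ as well, ethyl on C4 against methyl on C1. The step pairs these ends in one particular way. The new bond N8-C4 joins the methyl-bearing nitrogen to the carbon with the ethyl group, and the new bond N9-C1 joins the acetyl-bearing nitrogen to the carbon with the methyl group. In the same step N8-N2 drops to a single bond, and C4-C1 drops from a triple to a double bond. N2-N9 is drawn as a single bond on both sides of the arrow. The product `CC[C:4]1=[C:1](C)[N:9](C(C)=O)[N:2](C)[N:8]1C` is drawn free of formal charges. Its ring has five members, three nitrogen atoms in a row and two carbon atoms joined by a double bond. Each group stays on the atom that carried it: the ethyl group on C4, a methyl group on C1, the acetyl group on N9, and a methyl group on each of N2 and N8. At the saddle point the reacting atoms form a ring of five atoms, N8, N2, N9, C1 and C4. How far a bond has come means the share that it has made of its change in Wiberg bond order between the path's two ends; energies are electronic, at B3LYP-D3(BJ)/def2-SVP, in the gas phase, counted from the complex of the two partners. This step's barrier is 15.1 kcal/mol and its reaction energy -48.1 kcal/mol. The saddle point has N8-C4 at 2.17 Å (bond order 0.33) and N9-C1 at 2.22 Å (bond order 0.27). On the mean the two forming bonds have come 29% of their way at the saddle point; the 158 steps of its class computed alike show a median of 30%, eight of ten between 28% and 32%: this step lies at the lower edge of that span, within a point of its end. Cut in two at their median reaction energy, -51.5 kcal/mol, these steps stand so: the more downhill half has its saddle points at a median of 29%, the other half at 30%: within a point of each other: in this class the two halves do not part; this step is of the less downhill half. Beside two other classes computed alike, from the most downhill on, each with its median reaction energy and the median of how far the bonds have come at its saddle points: this step's class, 158 steps: -51.5 kcal/mol, 30%; a loss of carbon dioxide from a beta-lactone ([2+2] cycloreversion to an alkene), 142 steps: -14.7 kcal/mol, 59%; a [1,5]-sigmatropic shift of a silyl group around a cyclopentadiene ring, 152 steps: +1.4 kcal/mol, 51%. On a next step of this step's class allow for 2 points to either side of the class's median: eight of ten or more of its steps lie within that.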